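Which groups sit on the reacting atoms, as drawn? The step reads `C[CH:7]=[C:9]=O.CC(C)(C)[CH:2]=[O:3]>>CC(C)(C)[C@@H:2]1[C@@H:7](C)[C:9](=O)[O:3]1`.

As drawn, from left to right, this step is a [2+2] cycloaddition of a ketene with a carbonyl compound to a beta-lactone.

What does the ketene bring? Its C7 carries a methyl group and one hydrogen and is double-bonded to C9. Beyond C7, the only partner of C9 is the ketene's oxygen, to which it is also double-bonded, and C9 bears no hydrogen.

What does the aldehyde bring? Its C2 carries a tert-butyl group and one hydrogen and is double-bonded to O3.

What stands on the product side? One molecule, a beta-lactone, with a four-membered ring that runs through C2, C7, C9 and O3. C9 is the carbonyl carbon of this ring, and its carbonyl oxygen is the ketene's oxygen. The tert-butyl group on C2 and the methyl group on C7 stand on neighbouring ring atoms, and the drawing fixes the configuration at both.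

Which bonds are new? C7-C2 forms between the two carbons, and C9-O3 closes the ring.

Which bonds are gone? C7-C9 drops to a single bond, and C2-O3 drops to a single bond. Each of these two pairs of atoms stays joined.

Reaction energies are differences between the separate, relaxed molecules of the two sides; the comparison is of electronic energies in the gas phase; both levels are run on one set of geometries, from B3LYP-D3(BJ)/def2-SVP. From B3LYP-D3(BJ)/def2-SVP to B3LYP-D3(BJ)/def2-TZVP this step's reaction energy goes from -33.9 kcal/mol to -27.9 kcal/mol; the shift is +6.0 kcal/mol. In this class, with 383 steps counted, the shift has a median of +6.3 kcal/mol, eight of ten from +5.4 kcal/mol to +7.4 kcal/mol; this step is among those counted and lies inside that span. For a further step in this class, add 6.3 kcal/mol to its reaction energy at B3LYP-D3(BJ)/def2-SVP to estimate the one at B3LYP-D3(BJ)/def2-TZVP; the margin is 1.1 kcal/mol, as far as that span reaches from the median; that margin is on the change of level alone. On this step: -33.9 kcal/mol plus 6.3 kcal/mol gives -27.6 kcal/mol; the calculation at B3LYP-D3(BJ)/def2-TZVP has -27.9 kcal/mol; the difference, 0.3 kcal/mol, is inside the margin. With the geometries unchanged, a better level, ωB97M-V/def2-TZVP, gives this step a reaction energy of -35.0 kcal/mol.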